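The bonds to be made in `CCC(=O)[N-:6][N+:4](C)=[CH2:1].CCO[C:7]#[CH:3]>>CCO[C:7]1=[CH:3][N:6](C(=O)CC)[N:4](C)[CH2:1]1` are C1-C7 and N6-C3. As drawn, from left to right, this step is a 1,3-dipolar cycloaddition of an azomethine imine to an alkyne. In the azomethine imine, the methylene carbon C1 is double-bonded to N4, which carries a methyl group and a formal positive charge. N4 is singly bonded to N6, which carries a formal negative charge and a propanoyl group. In the alkyne, C7 bears an ethoxy group through its oxygen, C3 bears a hydrogen atom, and a triple bond joins the two carbons. The methylene carbon C1 attaches to the ethoxy-bearing C7, and the acylated N6 attaches to the terminal carbon C3. C1-N4 drops to a single bond, and C7-C3, triple in the alkyne, is a double bond in the product. The product is neutral, with a new five-membered ring that contains the bonded nitrogens N4 and N6, and C3 now bears N6 and its hydrogen atom. Barriers from the separated molecules, in electronic energy, in the gas phase, on geometries optimised at B3LYP-D3(BJ)/def2-SVP. Between B3LYP-D3(BJ)/def2-SVP and ωB97M-V/def2-TZVP this step's barrier moves by +4.8 kcal/mol: from 8.6 kcal/mol to 13.4 kcal/mol. Computed alike, 392 steps of its class show a median move of +5.2 kcal/mol; the middle eight tenths reach from +4.0 kcal/mol to +6.7 kcal/mol: this step lies inside that span. For a next step computed alike, put the ωB97M-V/def2-TZVP barrier at the B3LYP-D3(BJ)/def2-SVP barrier plus the class's median, allowance 1.5 kcal/mol: of the steps counted, eight of ten or more bear that out. With nothing added this step's barrier at B3LYP-D3(BJ)/def2-SVP lies 4.8 kcal/mol from the one at ωB97M-V/def2-TZVP; the class's median brings it to 13.8 kcal/mol, which is 0.4 kcal/mol off: within the allowance. This step belongs to the 392 steps counted.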